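Look at the drawing with me: `CCc1cccc([C:7]2=[CH:6][C:2](=[O:4])[C:3](=[O:1])[O:8]2)c1>>CCc1cccc([C:7]([CH:6]=[C:2]=[O:4])=[O:8])c1.[C-:3]#[O+:1]`. The step drawn here, read from left to right, is a loss of carbon monoxide from a furan-2,3-dione to an alpha-oxoketene. What sits at the reacting atoms? The reactant is built on a five-membered ring of C2, C3, O8, C7 and C6. C3 is the carbonyl carbon of a cyclic ester: it carries O1 by a double bond and is joined to the ring oxygen O8. Its other neighbour, C2, is a ketone carbon bearing O4, and you see two carbonyl groups side by side. And next to them? C6 carries one hydrogen and is joined by a double bond to C7, and C7, bonded also to O8, bears a phenyl group with an ethyl group in the meta position. Which bonds break? Two of them: O8-C3 and C3-C2. C3 and O1 end as carbon monoxide, where C3-O1 rises to a triple bond. What becomes of the other fragment? It is an open chain. O8-C7 rises to a double bond, and C7 is a ketone carbon in the product. C6-C7 drops to a single bond. C2-C6 rises to a double bond, and C2 stands between C6 and O4 as the central carbon of the ketene. The level is B3LYP-D3(BJ)/def2-SVP throughout, and the kind of energy is electronic; every barrier is taken from the reactant at its lowest located minimum; every structure stays as optimised in the gas phase; a solvent model changes the energy alone. In a conductor-like polarizable continuum model of acetonitrile this step's barrier is 32.1 kcal/mol; in the SMD (solvation model based on density) continuum model of acetonitrile it is 33.3 kcal/mol; that makes a shift of +1.2 kcal/mol. With 368 steps of this class counted, a median shift of +1.2 kcal/mol is found, and a span of +0.9 kcal/mol to +1.5 kcal/mol for eight of ten; this step, itself counted, lies within that span. Should a further step of the class come up, add 1.2 kcal/mol to its barrier in the conductor-like model of acetonitrile to estimate the one in the SMD model of acetonitrile; that estimate has a margin of 0.3 kcal/mol, the farthest that the span runs from its median; that margin is on the change of model alone. For the step at hand, 32.1 kcal/mol plus 1.2 kcal/mol gives 33.3 kcal/mol, the very value computed in the SMD model of acetonitrile, to the tenth; without the 1.2 kcal/mol of the rule the gap is 1.2 kcal/mol.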